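`CC(C)(C1CC1)[C:8]#[CH:1].C[BH:3]C>>CC(C)(C1CC1)[C:8](=[CH2:1])[B:3](C)C`

`CC(C)(Br)[C:8]#[CH:1].C[BH:3]C>>CC(C)(Br)[C:8](=[CH2:1])[B:3](C)C`

The two reactions shown share their class: either one, taken from left to right as drawn, is a hydroboration of an alkyne by a free monomeric borane, boron and hydrogen adding to one side over four centres.

The single change between the two structures is one substituent on the carbon that also bears two methyl groups: a cyclopropyl ring in the cyclopropyl member, a bromine atom in the bromo member. On the left-hand side of each reaction stand two separate molecules, a terminal alkyne and a borane. In the alkyne, C8 and C1 are joined by a triple bond, and C1 carries one hydrogen. In the borane, B3 carries two methyl groups and the hydrogen H3. On the right-hand side stands one molecule, an alkene in which C8 and C1 are joined by a double bond. Two bonds form, C8-B3 and C1-H3, and B3-H3 breaks. C1 now ends the molecule as a methylene group, and B3 stands on C8. The changed group is bonded to the carbon next to C8, on both sides of each reaction. It therefore stands next to an atom whose bonds change, and on none of them. From its carbon, C1 is reached only through C8, and so is B3 on the right-hand side.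

One definition serves both members: right-hand side less left-hand side, taken between the separate, relaxed molecules of the two sides; lower means more negative or less positive, and a lower member is named only where the two differ by more than 1.0 kcal/mol; structures are not part of the comparison: reactants and products are those of B3LYP-D3(BJ)/def2-SVP, and so are the harmonic frequencies; what is compared throughout is the reaction energy at B3LYP-D3(BJ)/def2-SVP in the gas phase; free energy is meant at 298.15 K, with each molecule as an ideal gas at 1 atm; a product that is one molecule has less free motion than the two reactants had, and only the free energy counts that loss of entropy.

The cyclopropyl member's reaction energy in electronic energy amounts to -46.5 kcal/mol, the bromo member's to -52.6 kcal/mol; the difference comes to 6.1 kcal/mol, and the lower value belongs to the bromo member.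

The reaction energies in free energy are -29.8 kcal/mol (the cyclopropyl member) and -36.0 kcal/mol (the bromo member); the difference comes to 6.2 kcal/mol, and the lower value belongs to the bromo member.

The bromo member's reaction energy less the cyclopropyl member's equals the energy of an exchange on paper, in which the bromo member's reaction runs forwards and the cyclopropyl member's backwards.

The shifts from electronic energy to free energy are +16.7 kcal/mol (the cyclopropyl member) and +16.6 kcal/mol (the bromo member); that takes the difference from -6.1 kcal/mol to -6.2 kcal/mol: a change of 0.1 kcal/mol.

For 90 counted pairs from 68 reactions of the class, the median sizes are 15.7 kcal/mol for the shift of a reaction energy and 0.4 kcal/mol for the change of a difference; in eight pairs out of ten the change stays at 0.8 kcal/mol or less; a lower member can be named in electronic energy in 57 pairs: in free energy the same member is lower in 54, the other in none, and the call is too close in 3; the pairs counted for the class include this pair.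

If a pair is a new one of this class, no correction is applied: the difference in electronic energy is taken over in free energy, and eight times out of ten that misses by 0.8 kcal/mol or less; in 54 of the 57 ranked pairs the lower member stays the same; for a single reaction energy the median shift is 15.7 kcal/mol: at least twice a difference's 0.4 kcal/mol; the accuracy of the harmonic treatment is not what these counts test.

The rule, applied to this pair, misses by 0.1 kcal/mol, within the 0.8 kcal/mol allowed; and the bromo member keeps the lower reaction energy from electronic energy to free energy.

How often such an estimate holds was counted on some computed cases of the class; for further cases it may hold less often.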